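What sits on the reacting atoms, and what must change? The step as drawn is `FC(F)[CH2:6][OH:1].COC(=O)OC[C:9](C)=[O:8]>>FC(F)[CH:6]=[O:1].COC(=O)OC[C@H:9](C)[OH:8]`. C6 carries O1, H6 and a carbon bearing two fluorines. C9 carries O8, a methyl group and a methylene group linked through oxygen to a carbonate. The step drawn here, read from left to right, is an uncatalysed transfer of two hydrogens from an alcohol to a carbonyl group. H6 leaves C6 for C9, and H1 leaves O1 for O8. C6-O1 rises to a double bond, and C9-O8 drops to a single bond.

What could be foreseen from this alone? Without a metal or acid to polarise the carbonyl, the two transfers should be difficult. The forecaster reasoned that the difluoromethyl group would make hydride departure from C6 harder. The carbonate-bearing methylene on C9 should help a little by making C9 more electrophilic. Exchanging a ketone and a primary alcohol for an aldehyde and a secondary alcohol should cost energy. The forecaster argued that the two fluorines beside the new carbonyl would destabilise it. It concluded that the step should be clearly endothermic and that the barrier should sit above that.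

A number needs its convention stated. Here, energies are given in electronic energy at ωB97M-V/def2-TZVP//B3LYP-D3(BJ)/def2-SVP in the gas phase and a barrier is counted from the separated molecules, unless something else is named. The calculation finds a 32.3 kcal/mol barrier at ωB97M-V/def2-TZVP//B3LYP-D3(BJ)/def2-SVP in the gas phase, in electronic energy, above the separated molecules. The blind forecast of 44.0 kcal/mol for the barrier in electronic energy above the separated molecules at ωB97M-V/def2-TZVP//B3LYP-D3(BJ)/def2-SVP in the gas phase turned out 11.7 kcal/mol too high.

Does that number stay put once vibration is counted? Zero-point energy is the vibrational energy that a molecule keeps even in its lowest state of motion. With it included, the climb comes out as a 29.5 kcal/mol barrier at ωB97M-V/def2-TZVP//B3LYP-D3(BJ)/def2-SVP in the gas phase, in electronic energy with zero-point energy, above the separated molecules. Enthalpy brings a 28.7 kcal/mol barrier at ωB97M-V/def2-TZVP//B3LYP-D3(BJ)/def2-SVP in the gas phase, in enthalpy, above the separated molecules. And what does free energy say? The answer is a 43.2 kcal/mol barrier at ωB97M-V/def2-TZVP//B3LYP-D3(BJ)/def2-SVP in the gas phase, in free energy (harmonic, 1 atm), above the separated molecules. Does the treatment of the low modes matter? The Grimme treatment yields a 43.7 kcal/mol barrier at ωB97M-V/def2-TZVP//B3LYP-D3(BJ)/def2-SVP in the gas phase, in free energy (low modes after Grimme, 1 atm), above the separated molecules. The standard state still has to be pinned down. The harmonic treatment then arrives at a 41.3 kcal/mol barrier at ωB97M-V/def2-TZVP//B3LYP-D3(BJ)/def2-SVP in the gas phase, in free energy (harmonic, 1 M), above the separated molecules. The Grimme treatment brings a 41.8 kcal/mol barrier at ωB97M-V/def2-TZVP//B3LYP-D3(BJ)/def2-SVP in the gas phase, in free energy (low modes after Grimme, 1 M), above the separated molecules.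

One question remains: counted from where? So far the zero has been the separated molecules. The two partners also form a complex at the reactant end of the path, and that minimum is a zero of its own. That start gives a 40.8 kcal/mol barrier at ωB97M-V/def2-TZVP//B3LYP-D3(BJ)/def2-SVP in the gas phase, in electronic energy, above the complex of the two partners. In free energy, the same start yields a 37.4 kcal/mol barrier at ωB97M-V/def2-TZVP//B3LYP-D3(BJ)/def2-SVP in the gas phase, in free energy (harmonic, 1 M), above the complex of the two partners.

Where does the step lead? The blind forecast of 8.0 kcal/mol for the reaction energy in electronic energy between the separate, relaxed molecules of the two sides at ωB97M-V/def2-TZVP//B3LYP-D3(BJ)/def2-SVP in the gas phase turned out 1.0 kcal/mol too low, which counts as a hit. The step has a 9.0 kcal/mol reaction energy at ωB97M-V/def2-TZVP//B3LYP-D3(BJ)/def2-SVP in the gas phase, in electronic energy, between the separate, relaxed molecules of the two sides. Its path shows a 10.6 kcal/mol reaction energy at ωB97M-V/def2-TZVP//B3LYP-D3(BJ)/def2-SVP in the gas phase, in electronic energy, between the minima at the two ends of the path. The same path shows an 11.8 kcal/mol reaction energy at B3LYP-D3(BJ)/def2-SVP in the gas phase, in electronic energy, between the minima at the two ends of the path.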